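`O=[C:6]1[O:1][CH2:2][CH:9]=[CH:5][C@H:3]1C1CCC1`

A: Two bonds have to break, C3-C6 and C2-O1, and as drawn none forms. The ring of `O=[C:6]1[O:1][CH2:2][CH:9]=[CH:5][C@H:3]1C1CCC1` has six atoms, C6, O1, C2, C9, C5 and C3, with the cyclobutyl group on C3.

B: What becomes of the ring's other bonds?

A: O1-C6 rises to a double bond, C3-C5 rises to a double bond, C9-C2 rises to a double bond, and C5-C9 drops to a single bond. C6 leaves with both its oxygens as `O=C=O`, and the four remaining ring carbons, C3, C5, C9 and C2, make up the chain of the diene `C=C/C=C/C1CCC1`.

B: Where was the saddle point of this step located?

A: The saddle point and the minima on both sides were optimised at B3LYP-D3(BJ)/def2-SVP, and every other level here is a single point on those geometries. The level is B3LYP-D3(BJ)/def2-SVP in the gas phase and the energies are given in electronic energy, unless something else is named; a barrier is counted from the reactant at its lowest located minimum.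

B: Then the open questions are these. What does going to each other level do to the barrier, and how high is the barrier at each of them?

A: I propose we take the shifts one level at a time. Set against B3LYP-D3(BJ)/def2-SVP, B3LYP/6-31G(d)//B3LYP-D3(BJ)/def2-SVP moves the barrier, counted from the reactant at its lowest located minimum, by 0.5 kcal/mol, which counts as about the same, both in electronic energy in the gas phase.

B: And the level that keeps that functional's name and changes the basis set?

A: Set against B3LYP-D3(BJ)/def2-SVP, B3LYP/def2-SVP//B3LYP-D3(BJ)/def2-SVP moves the barrier, counted from the reactant at its lowest located minimum, by 0.5 kcal/mol, which counts as about the same, both in electronic energy in the gas phase.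

B: With another functional and another basis set?

A: Set against B3LYP-D3(BJ)/def2-SVP, PBE0-D3(BJ)/def2-TZVP//B3LYP-D3(BJ)/def2-SVP raises the barrier, counted from the reactant at its lowest located minimum, by 2.7 kcal/mol, both in electronic energy in the gas phase.

B: And the last single point?

A: Set against B3LYP-D3(BJ)/def2-SVP, ωB97M-V/def2-TZVP//B3LYP-D3(BJ)/def2-SVP raises the barrier, counted from the reactant at its lowest located minimum, by 5.4 kcal/mol, both in electronic energy in the gas phase.

B: Those are the shifts. Now the barriers themselves, in the same order of levels: how high is the saddle point at each?

A: On the geometries optimised at B3LYP-D3(BJ)/def2-SVP, the saddle point's and those of the minima on both sides, the barrier in electronic energy above the reactant at its lowest located minimum in the gas phase comes to 38.5 kcal/mol at B3LYP-D3(BJ)/def2-SVP, 38.0 kcal/mol at B3LYP/6-31G(d), 39.0 kcal/mol at B3LYP/def2-SVP, 41.2 kcal/mol at PBE0-D3(BJ)/def2-TZVP and 43.9 kcal/mol at ωB97M-V/def2-TZVP.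

B: One question is still open. What separates the two sides of the step, the ring on one side and the diene with its partner on the other?

A: For this step the calculation gives a reaction energy in electronic energy between the separate, relaxed molecules of the two sides at B3LYP-D3(BJ)/def2-SVP in the gas phase that comes to -0.5 kcal/mol. The single points, in the same order, begin with a reaction energy in electronic energy between the separate, relaxed molecules of the two sides at B3LYP/6-31G(d)//B3LYP-D3(BJ)/def2-SVP in the gas phase that comes to -6.0 kcal/mol, and then comes a reaction energy in electronic energy between the separate, relaxed molecules of the two sides at B3LYP/def2-SVP//B3LYP-D3(BJ)/def2-SVP in the gas phase that comes to -6.7 kcal/mol. Next stands a reaction energy in electronic energy between the separate, relaxed molecules of the two sides at PBE0-D3(BJ)/def2-TZVP//B3LYP-D3(BJ)/def2-SVP in the gas phase that comes to 0.8 kcal/mol. The last single point gives a reaction energy in electronic energy between the separate, relaxed molecules of the two sides at ωB97M-V/def2-TZVP//B3LYP-D3(BJ)/def2-SVP in the gas phase that comes to -0.4 kcal/mol.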